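One bond has to break in `COC(OC)[C@@:1]1(F)[CH:2]=[CH:4][C:7]1=O>>COC(OC)/[C:1](F)=[CH:2]/[CH:4]=[C:7]=O`: C7-C1, the ring bond that joins the carbonyl carbon to the carbon bearing the fluorine and the dimethoxymethyl group. No bond forms. C2-C1 rises to a double bond, C7-C4 rises to a double bond, and C4-C2 drops to a single bond. The four-membered ring of the reactant opens to a chain, and C7 remains bonded to its oxygen. As drawn, from left to right, this step is an electrocyclic ring opening of a cyclobutenone to a vinylketene.

The saddle point of this step and the minima on both sides were optimised at B3LYP-D3(BJ)/def2-SVP, and every other level in this discussion is a single point on those geometries. The discussion concerns this one saddle point alone and ranks none of the levels. How high is the barrier to breaking C7-C1? What lies between the ring and the chain in energy? How far do these numbers differ from level to level?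

Unless something else is named, an energy here is an electronic energy at B3LYP-D3(BJ)/def2-SVP in the gas phase, and a barrier is counted from the reactant at its lowest located minimum. For the passage through the saddle point, the calculation finds a 33.5 kcal/mol barrier in electronic energy above the reactant at its lowest located minimum at B3LYP-D3(BJ)/def2-SVP in the gas phase. A single point on the same structures brings a 33.8 kcal/mol barrier in electronic energy above the reactant at its lowest located minimum at B3LYP/6-31G(d)//B3LYP-D3(BJ)/def2-SVP in the gas phase. Taken to a further level, the ring opening carries a 35.5 kcal/mol barrier in electronic energy above the reactant at its lowest located minimum at M06-2X/6-311+G(d,p)//B3LYP-D3(BJ)/def2-SVP in the gas phase. The next single point assigns the opening a 35.2 kcal/mol barrier in electronic energy above the reactant at its lowest located minimum at M06-2X/def2-TZVP//B3LYP-D3(BJ)/def2-SVP in the gas phase. Another level of the series gives the same passage a 37.4 kcal/mol barrier in electronic energy above the reactant at its lowest located minimum at ωB97X-D/6-311+G(d,p)//B3LYP-D3(BJ)/def2-SVP in the gas phase. The series of barriers closes with a 38.2 kcal/mol barrier in electronic energy above the reactant at its lowest located minimum at ωB97X-D/def2-SVP//B3LYP-D3(BJ)/def2-SVP in the gas phase.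

Now the two ends of the step, the ring `COC(OC)[C@@]1(F)C=CC1=O` and the open chain `COC(OC)/C(F)=C/C=C=O`. The ring opening comes with a -8.6 kcal/mol reaction energy in electronic energy between the separate, relaxed molecules of the two sides at B3LYP-D3(BJ)/def2-SVP in the gas phase. The single point that stood second among the barriers assigns it a -7.5 kcal/mol reaction energy in electronic energy between the separate, relaxed molecules of the two sides at B3LYP/6-31G(d)//B3LYP-D3(BJ)/def2-SVP in the gas phase. The third in the series has a -6.6 kcal/mol reaction energy in electronic energy between the separate, relaxed molecules of the two sides at M06-2X/6-311+G(d,p)//B3LYP-D3(BJ)/def2-SVP in the gas phase. The fourth returns a -8.0 kcal/mol reaction energy in electronic energy between the separate, relaxed molecules of the two sides at M06-2X/def2-TZVP//B3LYP-D3(BJ)/def2-SVP in the gas phase. The fifth gives the same pair of molecules a -4.0 kcal/mol reaction energy in electronic energy between the separate, relaxed molecules of the two sides at ωB97X-D/6-311+G(d,p)//B3LYP-D3(BJ)/def2-SVP in the gas phase. The series ends with a -4.3 kcal/mol reaction energy in electronic energy between the separate, relaxed molecules of the two sides at ωB97X-D/def2-SVP//B3LYP-D3(BJ)/def2-SVP in the gas phase.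

How far, then, does each single point stand from the barrier at the level of the geometry? Taking the levels in the same order, set against B3LYP-D3(BJ)/def2-SVP, B3LYP/6-31G(d)//B3LYP-D3(BJ)/def2-SVP moves the barrier, counted from the reactant at its lowest located minimum, by 0.3 kcal/mol, which counts as about the same, both in electronic energy in the gas phase. Next, set against B3LYP-D3(BJ)/def2-SVP, M06-2X/6-311+G(d,p)//B3LYP-D3(BJ)/def2-SVP raises the barrier, counted from the reactant at its lowest located minimum, by 2.1 kcal/mol, both in electronic energy in the gas phase. In the same way, set against B3LYP-D3(BJ)/def2-SVP, M06-2X/def2-TZVP//B3LYP-D3(BJ)/def2-SVP raises the barrier, counted from the reactant at its lowest located minimum, by 1.7 kcal/mol, both in electronic energy in the gas phase. Then, set against B3LYP-D3(BJ)/def2-SVP, ωB97X-D/6-311+G(d,p)//B3LYP-D3(BJ)/def2-SVP raises the barrier, counted from the reactant at its lowest located minimum, by 4.0 kcal/mol, both in electronic energy in the gas phase. Finally, set against B3LYP-D3(BJ)/def2-SVP, ωB97X-D/def2-SVP//B3LYP-D3(BJ)/def2-SVP raises the barrier, counted from the reactant at its lowest located minimum, by 4.8 kcal/mol, both in electronic energy in the gas phase.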